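`C[CH:7]=[C:1]=O.C1CC([CH:4]=[O:9])C1>>C[C@@H:7]1[C:1](=O)[O:9][C@H:4]1C1CCC1`

`C[CH:7]=[C:1]=O.Fc1cc(F)cc([CH:4]=[O:9])c1>>C[C@H:7]1[C:1](=O)[O:9][C@@H:4]1c1cc(F)cc(F)c1`

Read from left to right, both reactions drawn here are of one class: each is a [2+2] cycloaddition of a ketene with a carbonyl compound to a beta-lactone.

The ketene is the same molecule in the cyclobutyl member and the 3,5-difluorophenyl member: a chain of C7, C1 and a terminal oxygen, with a methyl group and a hydrogen on C7. The other partner in each is an aldehyde, with C4 as its carbonyl carbon and O9 as its carbonyl oxygen. Two bonds form in each reaction: C7-C4 joins the methyl-bearing carbon of the ketene to the aldehyde carbon, and C1-O9 joins the central ketene carbon to the aldehyde oxygen. C7-C1 drops to a single bond, and C4-O9 drops to a single bond; neither is drawn as broken. The one group that differs stands on C4, an atom that gains a bond. The cyclobutyl group is a saturated ring of four carbon atoms. The 3,5-difluorophenyl group is a benzene ring whose two fluorine atoms stand meta to the point of attachment. Each product is a ring of four atoms, three carbons and one oxygen. In that ring C7 carries the methyl group, C4 carries the group that differs, and C1 keeps its terminal oxygen as a carbonyl oxygen.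

Every barrier below is an electronic energy in the gas phase; each structure is the one optimised at B3LYP-D3(BJ)/def2-SVP, whatever the level of its energy; which barrier is the lower is said only for gaps over 1.0 kcal/mol; a barrier means, for both members, the height above the separated molecules.

At B3LYP-D3(BJ)/def2-SVP the calculation gives 17.5 kcal/mol for the cyclobutyl member and 16.1 kcal/mol for the 3,5-difluorophenyl member; the gap is 1.4 kcal/mol, and the lower barrier is the 3,5-difluorophenyl member's.

At ωB97M-V/def2-TZVP the barrier is 22.0 kcal/mol for the cyclobutyl member and 22.7 kcal/mol for the 3,5-difluorophenyl member; the gap, 0.7 kcal/mol, is too close to call.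

With the change of level the cyclobutyl member's barrier moves by +4.5 kcal/mol and the 3,5-difluorophenyl member's by +6.6 kcal/mol; with its sign, as the 3,5-difluorophenyl member's barrier less the cyclobutyl member's, the gap reads -1.4 kcal/mol and then +0.7 kcal/mol: a move of 2.1 kcal/mol.

With 461 pairs of 357 reactions of this class counted, by size, the median move is 4.7 kcal/mol for a barrier and 0.7 kcal/mol for a gap, and eight gaps of ten move by 1.5 kcal/mol or less; counted over the 338 pairs whose gap is called at B3LYP-D3(BJ)/def2-SVP: the same order at ωB97M-V/def2-TZVP in 306, the other order in 4, too close to call in 28; this pair is one of those counted.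

Should a further pair of this class come up, the gap at B3LYP-D3(BJ)/def2-SVP carries over to ωB97M-V/def2-TZVP as it is, within 1.5 kcal/mol in eight cases of ten; a barrier by itself moves by 4.7 kcal/mol in the median, at least twice as far as a gap (0.7 kcal/mol); how true either level is lies outside these numbers.

For this pair the gap's move is 2.1 kcal/mol: beyond the 1.5 kcal/mol that covers eight cases of ten; and the order that is called at B3LYP-D3(BJ)/def2-SVP cannot be called at ωB97M-V/def2-TZVP.

How often such an estimate holds was counted on some computed cases of the class; for further cases it may hold less often.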